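What does it cost to join a pyrrole ring carbon to the iminium carbon here, and what do the reacting bonds look like at the saddle point?

The step as drawn: `n1c(c([N+](=O)[O-])cn(c1=O)[C@H]1C[C@@H]([C@H](O1)CO)O)/[NH+:1]=[C:4](/c1ccc(F)cc1)C.[c:3]1(C)[cH:6][cH:9][cH:11][nH:10]1.c1ccc(cc1)OP(Oc1ccccc1)([O-])=O>>c1cc(ccc1[C@@:4](C)([NH:1]c1c(cn([C@H]2C[C@@H]([C@@H](CO)O2)O)c(n1)=O)[N+]([O-])=O)[C@@H:6]1[CH:9]=[CH:11][NH+:10]=[C:3]1C)F.c1(OP(=O)(Oc2ccccc2)[O-])ccccc1`.

What happens here is an addition of an indole or pyrrole to an iminium ion, with a phosphate beside both.

Reading the structures: one bond forms, C4-C6. C4 carries a methyl group and a fluorinated phenyl ring and is doubly bonded to N1. N1 bears a hydrogen, the formal positive charge and a six-membered ring with a nitro group. In the pyrrole reactant, C6 bears a hydrogen and sits next to C3, which carries the methyl group.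

Comparing the two sides, C4-N1 becomes single. In the pyrrole ring, C6-C3 and C6-C9 drop to single bonds, while C3-N10 and C11-C9 each rise to a double bond. The formal positive charge sits on N10 in the product, and H10 stays on that nitrogen as drawn. The diphenyl phosphate looks identical on both sides, with no drawn bond of it changing.

Open questions: how long is C4-C6 in the transition structure? How much double-bond character does C4-N1 have there? What do the ring bonds look like, and what about N10-H10, which is drawn intact on both sides?

Note for later: bond orders are Wiberg values, from GFN2-xTB.

The saddle point has C4-C6 at 2.22 Å in the transition structure. Its bond orders give C4-C6 with a bond order of 0.32 and C4-N1 with a bond order of 1.25. Inside the ring sit C6-C3 with a bond order of 1.26, C6-C9 with a bond order of 1.21 and C3-N10 with a bond order of 1.39. Beside them stand C11-C9 with a bond order of 1.66 and N10-H10 with a bond order of 0.84. The product has C4-C6 of length 1.57 Å at the path's end.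

Now the cost: gas-phase free energy (298 K and 1 atm, low modes after Grimme) is meant, measured from the minimum on the reactant side, unless said otherwise; in that minimum the molecules form a single complex.

Behind both geometries and energies stands the neural network potential OrbMol v2.

In the calculation, joining C4 to C6 meets a 15.3 kcal/mol barrier. For the step as a whole, the calculation yields a reaction energy that comes to -3.4 kcal/mol from the first minimum to the last, the products lying together as an ion pair. The barrier rests on a single initial conformer. The potential mimics ωB97M-V in def2-TZVPD. To agree with DFT on like steps, the energy of the saddle point was raised by four tenths of a kcal/mol.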